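Before any numbers, I look at what sits where in the drawing: `CC(C)(C)O/[C:4](=[CH:1]/[CH:5]=[N:7]/C)[CH3:3]>>CC(C)(C)O[C:4](/[CH:1]=[CH:5]\[NH:7]C)=[CH2:3]`. On the left, C4 carries the tert-butoxy group through its oxygen, the methyl carbon C3, and a double bond to C1. C1 joins C5, and C5 has a double bond to N7, which carries a methyl group of its own. H3 is one of the three hydrogens on C3. That hydrogen has to travel from the methyl carbon to the nitrogen at the other end of the chain, while the tert-butoxy group and the methyl group on N7 stay where they are.

The step drawn here, read from left to right, is a [1,5] sigmatropic shift of hydrogen from a methyl group, cis to the imine carbon and facing the lone pair of nitrogen, to the nitrogen of a 1-azadiene, giving a dienamine. In the drawn product, H3-N7 forms and H3-C3 breaks. C3-C4 rises to a double bond, and C1-C5 rises to a double bond. C4-C1 drops to a single bond, and C5-N7 drops to a single bond.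

Anyone planning this reaction has plain questions. How high is the barrier for carrying H3 across, and how far does that figure differ from one level of theory to the next? What energy separates the two ends of the step? The saddle point and the minima on both sides were optimised at B3LYP-D3(BJ)/def2-SVP, and the five other levels here are single points on those same geometries. What follows is electronic energy at B3LYP-D3(BJ)/def2-SVP in the gas phase, with each barrier counted from the reactant at its lowest located minimum, wherever nothing else is named.

I go through the levels one name after another, beginning with the two whose names open like that of the geometry's own level. In the calculation, in electronic energy in the gas phase, the change from B3LYP-D3(BJ)/def2-SVP to B3LYP/6-31G(d)//B3LYP-D3(BJ)/def2-SVP raises the barrier, counted from the reactant at its lowest located minimum, by 5.0 kcal/mol. Next in that family, in electronic energy in the gas phase, the change from B3LYP-D3(BJ)/def2-SVP to B3LYP-D3(BJ)/6-31G(d)//B3LYP-D3(BJ)/def2-SVP raises the barrier, counted from the reactant at its lowest located minimum, by 3.9 kcal/mol. Now to a different name: in electronic energy in the gas phase, the change from B3LYP-D3(BJ)/def2-SVP to M06-2X/6-311+G(d,p)//B3LYP-D3(BJ)/def2-SVP raises the barrier, counted from the reactant at its lowest located minimum, by 4.1 kcal/mol. Two levels remain, and their names open alike. For the first of them, in electronic energy in the gas phase, the change from B3LYP-D3(BJ)/def2-SVP to ωB97M-V/def2-TZVP//B3LYP-D3(BJ)/def2-SVP raises the barrier, counted from the reactant at its lowest located minimum, by 4.5 kcal/mol. For the second, in electronic energy in the gas phase, the change from B3LYP-D3(BJ)/def2-SVP to ωB97X-D/def2-TZVP//B3LYP-D3(BJ)/def2-SVP raises the barrier, counted from the reactant at its lowest located minimum, by 4.1 kcal/mol.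

Now the barriers themselves, in the same order of levels, with the geometry's own level at the head. With the saddle point and the minima on both sides kept as optimised at B3LYP-D3(BJ)/def2-SVP, the barrier in electronic energy above the reactant at its lowest located minimum in the gas phase comes to 25.5 kcal/mol at B3LYP-D3(BJ)/def2-SVP, 30.5 kcal/mol at B3LYP/6-31G(d), 29.4 kcal/mol at B3LYP-D3(BJ)/6-31G(d), 29.6 kcal/mol at M06-2X/6-311+G(d,p), 30.0 kcal/mol at ωB97M-V/def2-TZVP and 29.6 kcal/mol at ωB97X-D/def2-TZVP.

That leaves the two ends of the step, the reactant and the product, taken in the same order. The calculation has a reaction energy of 1.5 kcal/mol at B3LYP-D3(BJ)/def2-SVP in the gas phase, in electronic energy, between the reactant and the product, each at its lowest located minimum. Next comes a reaction energy of 8.4 kcal/mol at B3LYP/6-31G(d)//B3LYP-D3(BJ)/def2-SVP in the gas phase, in electronic energy, between the reactant and the product, each at its lowest located minimum. Then comes a reaction energy of 5.8 kcal/mol at B3LYP-D3(BJ)/6-31G(d)//B3LYP-D3(BJ)/def2-SVP in the gas phase, in electronic energy, between the reactant and the product, each at its lowest located minimum. The list goes on with a reaction energy of 2.2 kcal/mol at M06-2X/6-311+G(d,p)//B3LYP-D3(BJ)/def2-SVP in the gas phase, in electronic energy, between the reactant and the product, each at its lowest located minimum. The fifth entry is a reaction energy of 4.0 kcal/mol at ωB97M-V/def2-TZVP//B3LYP-D3(BJ)/def2-SVP in the gas phase, in electronic energy, between the reactant and the product, each at its lowest located minimum. The sixth and final entry is a reaction energy of 3.8 kcal/mol at ωB97X-D/def2-TZVP//B3LYP-D3(BJ)/def2-SVP in the gas phase, in electronic energy, between the reactant and the product, each at its lowest located minimum.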